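`C1CC1[N+:9](=[CH2:5])[O-:8].C/[CH:1]=[N:2]/C`

Two bonds have to be made, C5-C1 and O8-N2, and none has to be broken, in the reaction `C1CC1[N+:9](=[CH2:5])[O-:8].C/[CH:1]=[N:2]/C>>C[C@@H:1]1[CH2:5][N:9](C2CC2)[O:8][N:2]1C`.

As drawn, from left to right, this step is a 1,3-dipolar cycloaddition of a nitrone to an imine.

This way round is one of two ways in which these two partners could add; calculation alone does not settle which way such partners take in an experiment.

What are the two partners? `[CH2:5]=[N+:9]([O-:8])C1CC1` is the nitrone: N9 bears a formal positive charge, a cyclopropyl group, a double bond to the methylene carbon C5, and O8, which carries a formal negative charge. `C/[CH:1]=[N:2]/C` is the imine, drawn E: C1 bears a methyl group and one hydrogen and is double-bonded to N2, which bears the second methyl group.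

What becomes of the two double bonds? C5-N9 drops to a single bond, and C1-N2 drops to a single bond. The formal charges on N9 and O8 are gone in the product.

What ring do the new bonds close? `C[C@@H:1]1[CH2:5][N:9](C2CC2)[O:8][N:2]1C` is a five-membered ring running from C1 through C5, N9, O8 and N2 back to C1. In it C1 is a stereocentre, and O8 is bonded to two nitrogens, N9 and N2.

All barriers rest on electronic energies from B3LYP-D3(BJ)/def2-SVP; no structure was relaxed in a solvent model: each such model acts on the gas-phase geometries as they are; every barrier is taken from the separated molecules.

This step's barrier is 16.5 kcal/mol in the gas phase and 17.8 kcal/mol in a conductor-like polarizable continuum model of toluene; that makes a shift of +1.3 kcal/mol.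

Looking at all 63 counted steps of this class, the median of the shifts is +1.9 kcal/mol, and +1.2 kcal/mol to +2.5 kcal/mol is the span of eight in ten; this step does not belong to those counted and lies within that span; most steps with a note of their own were left out of such counts, and so was this one.

Where a further step of this class comes in, add 1.9 kcal/mol to the value in the gas phase, and the result estimates that step's barrier in the conductor-like model of toluene, in most cases within 0.7 kcal/mol (so far does the span reach from its median); such a margin leaves the continuum model's own error aside.

With this step's own numbers the rule reads 16.5 kcal/mol plus 1.9 kcal/mol, or 18.4 kcal/mol, beside 17.8 kcal/mol computed in the conductor-like model of toluene, a distance of 0.6 kcal/mol, inside the margin; without the 1.9 kcal/mol of the rule the gap is 1.3 kcal/mol.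

How often such an estimate holds was counted on some computed cases of the class; for further cases it may hold less often.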